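`[CH2:4]=[S+:8][O-:2].C[C:1](C)=[CH:7]c1ncco1>>C[C:1]1(C)[CH2:4][S:8][O:2][C@@H:7]1c1ncco1`

`[CH2:4]=[S+:8][O-:2].C[C:1](C)=[CH:7]c1ccncc1>>C[C:1]1(C)[CH2:4][S:8][O:2][C@@H:7]1c1ccncc1`

Each of the two reactions drawn here, read from left to right, is a 1,3-dipolar cycloaddition of a sulfine (a thiocarbonyl oxide) to an alkene.

The oxazol-2-yl member and the 4-pyridyl member share one sulfine, in which the methylene carbon C4 is double-bonded to S8 and S8 is singly bonded to O2, with a formal positive charge on S8 and a formal negative charge on O2. The alkene partner of each member has a double bond between C1, which bears two methyl groups, and C7, which bears one hydrogen and a ring substituent. In both reactions two bonds form: C4-C1 joins the methylene end of the sulfine to the dimethyl-substituted alkene carbon, and O2-C7 joins the oxygen to C7. C4-S8 drops to a single bond, and C1-C7 drops to a single bond. No bond breaks as drawn. The one group that is changed stands directly on C7, an atom that receives a new bond. In the oxazol-2-yl member it is a five-membered ring attached through the carbon between its oxygen and nitrogen; in the 4-pyridyl member it is a six-membered ring attached through the carbon para to its nitrogen. Each product is a five-membered ring of C1, C4, S8, O2 and C7, with C7 drawn as a stereocentre.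

Which barrier is the lower is said only for gaps over 1.0 kcal/mol; the two barriers have one kind of zero: the separated molecules; the energies in both media rest on the geometries optimised in the gas phase; the kind of energy and the level stay the same throughout: electronic energy, at B3LYP-D3(BJ)/def2-SVP. In the gas phase the calculation gives 8.5 kcal/mol for the oxazol-2-yl member and 11.2 kcal/mol for the 4-pyridyl member; the gap is 2.7 kcal/mol, and the lower barrier is the oxazol-2-yl member's. In a conductor-like polarizable continuum model of toluene the barrier is 9.6 kcal/mol for the oxazol-2-yl member and 11.7 kcal/mol for the 4-pyridyl member; the gap is 2.1 kcal/mol, and the lower barrier is the oxazol-2-yl member's. From the gas phase to the conductor-like model of toluene the oxazol-2-yl member's barrier moves by +1.1 kcal/mol and the 4-pyridyl member's by +0.5 kcal/mol; with its sign, as the 4-pyridyl member's barrier less the oxazol-2-yl member's, the gap reads +2.7 kcal/mol and then +2.1 kcal/mol: a move of 0.6 kcal/mol. Over 436 counted pairs, made of 356 reactions of this class, a single barrier moves by a median of 1.2 kcal/mol, the gap of a pair by a median of 0.3 kcal/mol, signs left aside; eight of ten gaps keep within 0.6 kcal/mol; 297 of the pairs have a gap that is called in the gas phase: in the conductor-like model of toluene the order is kept in 272 of these, turned round in none and too close to call in 25; this pair is one of those counted. For a further pair of this class, the gap in the conductor-like model of toluene is estimated as the gap in the gas phase, plus or minus 0.6 kcal/mol in eight cases of ten; against a gap's 0.3 kcal/mol, a barrier's own median move is 1.2 kcal/mol: twice as much or more; the 0.6 kcal/mol comes from the spread of the gaps' moves and holds nothing of the error of the continuum model. The gap of this pair moves by 0.6 kcal/mol, which lies within the 0.6 kcal/mol of eight in ten; and the order stands: the lower barrier is the oxazol-2-yl member's in the gas phase and in the conductor-like model of toluene.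

How often such an estimate holds was counted on some computed cases of the class; for further cases it may hold less often.

A basis as small as def2-SVP describes oxidised sulfur poorly. Outside that comparison, on the same geometries, the more reliable ωB97M-V/def2-TZVP gives gas-phase barriers of 20.6 kcal/mol for the oxazol-2-yl member and 23.2 kcal/mol for the 4-pyridyl member.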